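`CCOC(=O)[C:5]#[C:9][CH2:7][O:6][CH:2]=[CH2:1]`

The ring in which the bonds change holds six atoms at the saddle point: C1, C2, O6, C7, C9 and C5. They belong to this reaction: `CCOC(=O)[C:5]#[C:9][CH2:7][O:6][CH:2]=[CH2:1]>>CCOC(=O)[C:5]([CH2:1][CH:2]=[O:6])=[C:9]=[CH2:7]`. The step drawn here, read from left to right, is a propargyl Claisen-type [3,3]-sigmatropic rearrangement to an allene.

What is the starting molecule? It is an open chain with a vinyl ether at one end. C1 is a terminal methylene carbon, double-bonded to C2, and C2 is bonded to O6. O6 links on to C7, a methylene carbon, and C7 is bonded to C9. C9 and C5 share a triple bond.

What sits on these atoms? C5 bears the ester group, an ethyl ester whose carbonyl carbon is bonded directly to C5. C1, C2 and C7 bear hydrogen alone, and C9 and O6 bear nothing further.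

Which bonds are made and lost outright? One bond forms and one breaks. C1-C5 forms, joining the terminal vinyl carbon to the alkyne carbon that bears the ester group. O6-C7 breaks, parting the oxygen from the methylene carbon.

What becomes of the bonds between these two? On the oxygen side, C2-O6 rises to a double bond and C1-C2 drops to a single bond. On the alkyne side, C7-C9 rises to a double bond and C9-C5 drops to a double bond.

What is new in the product? It is an open chain with an aldehyde at C2 and an allene running through C5, C9 and C7. C5 now bears the ester group and the methylene carbon C1, and C7 is the terminal methylene of the allene.

Counted from the reactant at its lowest located minimum; in this class one molecule passes through the saddle point; all at B3LYP-D3(BJ)/def2-SVP in the gas phase, the geometries and harmonic frequencies too. Added here is the change in zero-point energy, the energy that a molecule's vibrations keep even at absolute zero. In electronic energy 26.8 kcal/mol, with zero-point energy 25.2 kcal/mol: this reaction's correction comes to -1.6 kcal/mol. Four in five of 177 counted reactions of the class show a correction from -2.0 kcal/mol to -1.1 kcal/mol, median -1.8 kcal/mol. Taking 1.8 kcal/mol off the electronic barrier of each of these reactions gave the one with zero-point energy to within 0.7 kcal/mol in at least four cases in five: the margin to keep. Here: 26.8 kcal/mol less 1.8 kcal/mol leaves 25.0 kcal/mol, against 25.2 kcal/mol computed: 0.2 kcal/mol apart, inside the margin.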